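`CCC[c:8]1[n:7][n:5][cH:1][n:10][n:2]1.CO[C:4]#[CH:6]`

Reading the groups on the reacting atoms off the drawing: a propyl group on C8, a hydrogen on C1, a methoxy group on C4 and a hydrogen on C6, in `CCC[c:8]1[n:7][n:5][cH:1][n:10][n:2]1.CO[C:4]#[CH:6]>>CCC[C@:8]12[N:7]=[N:5][C@H:1]([N:10]=[N:2]1)[C:4](OC)=[CH:6]2`. As drawn, from left to right, this step is a Diels-Alder reaction of an azine with an alkyne. Left side, two molecules. The azine `CCC[c:8]1[n:7][n:5][cH:1][n:10][n:2]1` is a six-membered ring of four nitrogens and two carbons; those two carbons, C8 and C1, are its reacting atoms, with two nitrogens between them either way round. The alkyne `[CH:6]#[C:4]OC` brings its triple bond, C6-C4, and both ends of it react. Right side, one molecule: `CCC[C@:8]12[CH:6]=[C:4](OC)[C@H:1]([N:5]=[N:7]1)[N:10]=[N:2]2`, a bicycle with C8 and C1 as bridgeheads, linked by three bridges of two atoms each, namely N7-N5, N2-N10 and C6-C4. Two bonds form, C8-C6 and C1-C4: the ring carbon with the propyl group joins the alkyne end with the hydrogen, and the ring carbon with the hydrogen joins the alkyne end with the methoxy group. No bond breaks outright. In the old ring, C8-N2, C8-N7, N10-C1 and N5-C1 each drop to a single bond, while N2-N10 and N7-N5 each rise to a double bond. C6-C4 drops from a triple to a double bond. Both bridgeheads are drawn as stereocentres. Each reaction energy is the difference between the separate, relaxed molecules of the two sides: what the product side has, less what the reactant side has; the level is B3LYP-D3(BJ)/def2-SVP in the gas phase, for geometries and harmonic frequencies too; the class is one in which two molecules become one. For this step the calculation gives a reaction energy of -48.0 kcal/mol in electronic energy and of -44.4 kcal/mol with zero-point energy: its correction is +3.6 kcal/mol. Every vibration keeps some energy even at absolute zero, its zero-point energy, and the correction is the change of that energy; where two molecules join, part of their translation and rotation turns into new vibrations, which add to the product side's zero-point energy. Over 30,156 computed steps of every class in which two molecules become one (up to 28 non-hydrogen atoms), the correction has a median of +4.5 kcal/mol, and four in five lie between +3.4 kcal/mol and +5.6 kcal/mol; where no class is known, the rule by the count of molecules serves: add 4.5 kcal/mol to the electronic reaction energy and keep a margin of 1.1 kcal/mol. That count is mostly of cycloadditions, though, and a whole class of any kind can lie outside its margin. Counting this class alone, 182 steps give a median correction of +3.5 kcal/mol, four in five between +3.0 kcal/mol and +3.9 kcal/mol; this step's own correction lies inside that range. Knowing the class sharpens the estimate: add 3.5 kcal/mol to the electronic reaction energy of a further step to reach the one with zero-point energy, margin 0.5 kcal/mol, that range's farthest reach from its median, which covers at least four in five of the counted steps; such a margin covers the correction alone and says nothing of how accurate either reaction energy is. On this step, by the count of molecules alone, -48.0 kcal/mol plus 4.5 kcal/mol gives -43.5 kcal/mol, which lies 0.9 kcal/mol from the computed -44.4 kcal/mol: inside the count's margin of 1.1 kcal/mol. By the class's median, -48.0 kcal/mol plus 3.5 kcal/mol, the estimate for this step is -44.5 kcal/mol: a gap of 0.1 kcal/mol to the computed -44.4 kcal/mol, inside the class's margin of 0.5 kcal/mol; the nearer estimate is the class's.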